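Which bonds have to be made and broken in `CC[CH:4]=[N+:9]=[N-:7].COC(=O)[C:6]#[C:1]C(F)(F)F>>CC[C@@H:4]1[N:9]=[N:7][C:1](C(F)(F)F)=[C:6]1C(=O)OC`, and how far does the barrier of this step depend on the kind of calculation?

The step drawn here, read from left to right, is a 1,3-dipolar cycloaddition of a diazo compound to an alkyne.

Start with the bonds. C4-C6 and N7-C1 have to be made: two bonds form, each joining an end of the diazo compound to an end of the alkyne. No bond is lost entirely. C4-N9 drops to a single bond, and C6-C1 drops from a triple to a double bond. N9-N7 is drawn as a double bond in the reactant and again in the product.

Now the two molecules. The diazo compound `CC[CH:4]=[N+:9]=[N-:7]` has a chain of three reacting atoms: C4, N9 and N7. C4 carries an ethyl group and one hydrogen, and a double bond joins it to N9. N9, in the middle of the chain, bears a formal positive charge, and N7, at its end, bears a formal negative charge. The alkyne `COC(=O)[C:6]#[C:1]C(F)(F)F` has its triple bond between C6 and C1. C6 carries a methyl ester group, attached through the carbonyl carbon, and C1 carries a trifluoromethyl group. Neither alkyne carbon bears a hydrogen.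

The ends pair up as drawn: C4 goes to C6, the carbon with the ester group, and the terminal nitrogen N7 goes to C1, the carbon with the trifluoromethyl group.

The product `CC[C@@H:4]1[N:9]=[N:7][C:1](C(F)(F)F)=[C:6]1C(=O)OC` has a new five-membered ring made of C4, N9, N7, C1 and C6, with a nitrogen-nitrogen double bond and a carbon-carbon double bond in it. C4 is now a stereocentre that bears the ethyl group and its hydrogen, and the trifluoromethyl and ester groups stand on the ring's carbon-carbon double bond.

Both barriers are electronic energies in the gas phase, counted from the complex of the two partners, on geometries from B3LYP-D3(BJ)/def2-SVP. From the separated molecules this step's barrier at B3LYP-D3(BJ)/def2-SVP reads 0.8 kcal/mol; they first bind to a complex 8.0 kcal/mol below them, and from that complex the barriers here are counted. The depth of the complex is no sharp number here: in a double-zeta basis close partners borrow each other's basis functions, and that lowers both the complex and the transition state by a few kcal/mol against the separated molecules. At B3LYP-D3(BJ)/def2-SVP this step's barrier is 8.8 kcal/mol, at B3LYP-D3(BJ)/def2-TZVP 8.7 kcal/mol: a move by -0.1 kcal/mol. For that change the class's median is +0.8 kcal/mol over 248 steps computed alike; eight of ten lie between -0.1 kcal/mol and +1.7 kcal/mol; this step lies at the lower edge of that span. Add the class's median to a barrier at B3LYP-D3(BJ)/def2-SVP: in eight of ten or more of these steps the sum lay within 0.9 kcal/mol of the barrier at B3LYP-D3(BJ)/def2-TZVP; on a next step of the class allow for as much. On this step itself 8.8 kcal/mol with the median added gives 9.6 kcal/mol, 0.9 kcal/mol from the 8.7 kcal/mol at B3LYP-D3(BJ)/def2-TZVP: within that allowance; without the median added the miss is 0.1 kcal/mol; this step is itself among the 248 steps counted.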